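Which bonds have to be made and broken in `C/[C:9]([CH:7]=[CH2:4])=[CH:3]/[CH:1]=[CH:6]\[CH3:11]>>C[C:9](=[CH:7]/[CH3:4])/[CH:3]=[CH:1]\[CH:6]=[CH2:11]`? The bond H11-C4 has to form, and the bond H11-C11 has to break. The step drawn here, read from left to right, is a [1,7]-sigmatropic hydrogen shift.

What are you looking at in the reactant? It is an open chain of seven carbons, running C4, C7, C9, C3, C1, C6, C11, and three double bonds are drawn in it: C7-C4, C3-C9 and C6-C1. Where does the hydrogen start? C11 is one end of the chain, a methyl group, and H11 is one of its three hydrogens. C11 is joined to C6 by a single bond. What sits at the other reacting atom? C4 is the other end of the chain, a methylene end with two hydrogens, joined to C7 by a double bond. A further carbon hangs on the chain: a methyl group on C9, and none of its bonds changes. C7, C3, C1 and C6 each bear one hydrogen.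

What happens between the two ends? You can read it off the drawing: all six carbon-carbon bonds of the chain change their order. C11-C6 rises to a double bond, C1-C3 rises to a double bond, and C9-C7 rises to a double bond. C6-C1 drops to a single bond, C3-C9 drops to a single bond, and C7-C4 drops to a single bond.

What is new in the product, `[CH2:11]=[CH:6]/[CH:1]=[CH:3]\[C:9](C)=[CH:7]/[CH3:4]`? C4 is now a methyl group bearing the former H11, and C11 is now a methylene end with two hydrogens.

Both barriers are electronic energies in the gas phase, counted from the reactant at its lowest located minimum, on geometries from B3LYP-D3(BJ)/def2-SVP. The barrier of this step: 24.3 kcal/mol at B3LYP-D3(BJ)/def2-SVP; 26.2 kcal/mol at B3LYP-D3(BJ)/def2-TZVP; the move, +1.9 kcal/mol. Its class, 151 steps computed alike, has a median of +2.1 kcal/mol for that change, with eight of ten from +1.8 kcal/mol to +2.7 kcal/mol: this step lies inside that span. Add the class's median to a barrier at B3LYP-D3(BJ)/def2-SVP: in eight of ten or more of these steps the sum lay within 0.6 kcal/mol of the barrier at B3LYP-D3(BJ)/def2-TZVP; on a next step of the class allow for as much. This step's own sum, 26.4 kcal/mol, misses its barrier at B3LYP-D3(BJ)/def2-TZVP by 0.2 kcal/mol: within the allowance.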